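Student: When this amino alcohol with an imine next door falls apart into two molecules, what moves where along the way, and how high is the climb?

Tutor: Start with what is drawn. The reactant is `[H]/[N:1]=[C:6](\C)[CH:4](C)[C:5](C)(N)[OH:2]`. C5 carries four different things: a methyl group, an amino group, the hydroxyl oxygen O2 with its hydrogen H2, and the neighbouring carbon C4. C4 bears a methyl group of its own and is joined to the imine carbon C6, which has a methyl group and the doubly bonded nitrogen N1. Count along the chain from H2 through O2, C5, C4 and C6 to N1 and you have six atoms, and these six form the ring at the transition state.

The products are the enamine `C/[C:6]([NH2:1])=[CH:4]/C` and the amide `C[C:5](N)=[O:2]`. To get there, O2-H2 breaks, N1-H2 forms and C5-C4 breaks. Around them, C5-O2 rises to a double bond, C6-C4 rises to a double bond and C6-N1 drops to a single bond.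

A forecaster who saw only these structures made four guesses. The forecaster reasoned that one cyclic arrangement would carry every change, so a single stage without an intermediate was expected. The forecaster argued that the leaving fragment becomes an amide, and it reasoned that the imine nitrogen should take up a proton readily. Fragmentations of this sort through such rings were thought to need a certain typical height, and the forecaster expected this one near the bottom of that range. For the hydrogen, it reasoned that the donor bond should lengthen before the new bond to nitrogen becomes short, so O2-H2 was expected to change ahead of N1-H2. The forecaster judged that the transition state should be central, since it thought the carbon-carbon cleavage would still be substantial there.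

Now walk the path. Two conventions come at the outset: what follows is electronic energy at B3LYP-D3(BJ)/def2-SVP in the gas phase wherever nothing else is named, with each barrier counted from the minimum at the reactant end of the path, and charges are IAO charges and bond orders are Wiberg bond orders in the IAO basis.

Look at where H2 stands between its two partners at the reactant end of the stretch, and at the carbon-carbon bond beside it: 1% into the stretch of the path in which the bonds change, the electronic energy at B3LYP-D3(BJ)/def2-SVP in the gas phase stands at 3.9 kcal/mol above the minimum at the reactant end of the path; N1-H2 is 1.66 Å long (bond order 0.16), O2-H2 is 0.99 Å long (0.72), C5-C4 is 1.60 Å long (0.90).

Next, the top of the climb. The calculation places there a 24.2 kcal/mol barrier in electronic energy above the minimum at the reactant end of the path at B3LYP-D3(BJ)/def2-SVP in the gas phase. A single-point refinement on the same geometry yields a 29.3 kcal/mol barrier in electronic energy above the minimum at the reactant end of the path at ωB97M-V/def2-TZVP//B3LYP-D3(BJ)/def2-SVP in the gas phase. On the height, the blind forecast of 34.0 kcal/mol for the barrier in electronic energy above the minimum at the reactant end of the path at B3LYP-D3(BJ)/def2-SVP in the gas phase came out 9.8 kcal/mol too high.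

Where on the stretch is that top? The transition state lies at 40% of the stretch of the path in which the bonds change. The blind forecast that the transition state would be central does not hold: judged by how far the bond changes have come, the transition state is late.

Then ask how the two bonds to H2 relate. N1-H2 is half changed at 29% of the stretch of the path in which the bonds change, and O2-H2 is half changed at 29% of that stretch. As for the sequence, the blind forecast that O2-H2 would change before N1-H2 along the path does not hold: along the path N1-H2 and O2-H2 change together. The carbon-carbon bond has its own mark: C5-C4 is half changed at 46% of the stretch of the path in which the bonds change. Set against the new bond to nitrogen, along the path C5-C4 lags behind N1-H2.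

What about the shape of the whole route? Here the blind forecast that the path would run in one stage holds: the path has a single stage.

Finally, go to the product end and look at the same three distances once more, now with H2 on nitrogen and the two fragments side by side: 100% into the stretch of the path in which the bonds change, the electronic energy at B3LYP-D3(BJ)/def2-SVP in the gas phase stands at 5.5 kcal/mol above the minimum at the reactant end of the path; N1-H2 is 1.02 Å long (bond order 0.85), O2-H2 is 1.89 Å long (0.05), C5-C4 is 2.58 Å long (0.06).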